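Begin at the reactant end of the path, before any bond has started to change. Two molecules stand there, and the whole step as drawn is `CC(=O)[C:9]#[N+:8][S-:1].CC[C:3](C1CC1)=[O:5]>>CC[C@@:3]1(C2CC2)[S:1][N:8]=[C:9](C(C)=O)[O:5]1`. The step drawn here, read from left to right, is a 1,3-dipolar cycloaddition of a nitrile sulfide to a carbonyl group.

The molecule on the left is `CC(=O)[C:9]#[N+:8][S-:1]`. Its backbone is a chain of three atoms, C9, N8 and S1, with a triple bond between C9 and N8. N8 carries a formal positive charge and S1 a formal negative charge. S1 stands at the end of the chain and has no other neighbour. At the other end, C9 carries an acetyl group, so the atom next to C9 is itself a carbonyl carbon, with a methyl group on it. That acetyl group comes through to the product unchanged.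

The second molecule is `CC[C:3](=[O:5])C1CC1`, a ketone. Its carbonyl carbon is C3 and its carbonyl oxygen is O5. Beside O5, C3 carries an ethyl group and a cyclopropyl group. The cyclopropyl group is a three-membered ring of carbons, joined through one of them. O5 has no neighbour other than C3.

Now the changes, read from the two sides of the arrow. O5 ends up bonded to C9: C9-O5 forms. S1 ends up bonded to C3: S1-C3 forms. These are the two new bonds, and each joins one molecule to the other. Within the two molecules, C9-N8 drops to a double bond and O5-C3 drops to a single bond. Nothing drawn breaks: every atom keeps the neighbours it had. The formal charges on N8 and S1 are gone in the product, and S1 stays attached to N8 by a single bond.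

The product is `CC[C@:3]1(C2CC2)[O:5][C:9](C(C)=O)=[N:8][S:1]1`. It holds a five-membered ring of two carbons, one oxygen, one nitrogen and one sulfur. Going round it, C3 is bonded to S1, S1 to N8, N8 to C9, C9 to O5 and O5 back to C3. C9 keeps its acetyl group and now has a double bond to N8 and a single bond to O5. C3 keeps its ethyl and cyclopropyl groups and now has four different neighbours, S1 and O5 among them, and the product is drawn as one mirror form at that carbon.

A bond's progress is the share made of its change in Wiberg bond order from end to end of the path; the energies, electronic, in the gas phase, at B3LYP-D3(BJ)/def2-SVP, count from the complex of the two partners. 13.0 kcal/mol up to the saddle point, -18.2 kcal/mol from end to end of the path. The saddle point in numbers: C9-O5 1.89 Å (bond order 0.36) and S1-C3 2.64 Å (bond order 0.31). At the saddle point the two forming bonds have come 34% of their way on the mean; its class, 56 steps computed alike, has a median of 32%, with eight of ten from 29% to 34%: this step lies at the upper edge of that span, within a point of its end. Cut in two at their median reaction energy, -23.5 kcal/mol, these steps stand so: the more downhill half has its saddle points at a median of 31%, the other half at 32%: within a point of each other: in this class the two halves do not part; this step is of the less downhill half. From class to class: of the 154 classes computed alike, the third whose median reaction energies are the most downhill (-108.0 kcal/mol to -35.0 kcal/mol) has its classes' saddle points at a median of 26%, the middle third 39%, the third at the uphill end (-10.0 kcal/mol to +38.3 kcal/mol) 51%; this step's class, at -23.5 kcal/mol, is of the middle third; for related steps textbooks know this direction, the more downhill the earlier the saddle point, as the Hammond postulate. A next step of this step's class has 3 points to allow for around the class's median: eight of ten or more of its steps keep within that. With the geometries unchanged, a better level, ωB97M-V/def2-TZVP, gives this step a reaction energy of -27.6 kcal/mol. At ωB97M-V/def2-TZVP the median reaction energy for this step's class would be about -36 kcal/mol in place of -23.5 kcal/mol.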